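In `C/[CH:1]=[CH:7]/[CH:5]=[CH:2]/C=O` a methyl group sits on C1 and a carbonyl group on C2, the two ends of the stretch C1, C7, C5, C2. In `FC(F)[CH:6]=[O:4]` a difluoromethyl group sits on C6, the carbon of the double bond C6-O4. The product is `C[C@@H:1]1[CH:7]=[CH:5][C@H:2](C=O)[O:4][C@@H:6]1C(F)F`, a six-membered ring of C1, C7, C5, C2, O4 and C6 that still carries all three groups.

Which bonds change on the way there? C1-C6 forms and C2-O4 forms. C7-C5 rises to a double bond, while C1-C7, C5-C2 and C6-O4 each drop to a single bond. As drawn, from left to right, this step is a hetero-Diels-Alder reaction of a diene with a heterodienophile.

Where do the structures come from? The saddle point and the minima on both sides were optimised at B3LYP-D3(BJ)/def2-SVP. At the saddle point the reacting atoms form a ring of six atoms; this transition state is endo, with the difluoromethyl group as reference, and s-cis at the carbonyl group on C2.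

How high is the barrier on these structures, and what does the reaction energy come to? Unless the sentence names something else, read every energy as electronic energy at B3LYP-D3(BJ)/def2-SVP in the gas phase and every barrier as measured from the separated molecules. The step has a barrier of 18.5 kcal/mol above the separated molecules, in electronic energy at B3LYP-D3(BJ)/def2-SVP in the gas phase. It comes with a -24.6 kcal/mol reaction energy between the separate, relaxed molecules of the two sides, in electronic energy at B3LYP-D3(BJ)/def2-SVP in the gas phase.

What does the dispersion term do to that barrier? At B3LYP-D3(BJ)/def2-SVP, in electronic energy, the D3(BJ) dispersion term lowers the barrier, counted from the separated molecules, by 8.7 kcal/mol.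

What do single points on those structures give? The next two levels share one functional and differ in basis set. The first has a barrier of 27.2 kcal/mol above the separated molecules, in electronic energy at B3LYP/def2-SVP//B3LYP-D3(BJ)/def2-SVP in the gas phase. It comes with a -16.7 kcal/mol reaction energy between the separate, relaxed molecules of the two sides, in electronic energy at B3LYP/def2-SVP//B3LYP-D3(BJ)/def2-SVP in the gas phase. The second has a barrier of 27.1 kcal/mol above the separated molecules, in electronic energy at B3LYP/6-31G(d)//B3LYP-D3(BJ)/def2-SVP in the gas phase. Its step carries a -15.7 kcal/mol reaction energy between the separate, relaxed molecules of the two sides, in electronic energy at B3LYP/6-31G(d)//B3LYP-D3(BJ)/def2-SVP in the gas phase. In electronic energy in the gas phase, the change from B3LYP-D3(BJ)/def2-SVP to B3LYP/6-31G(d)//B3LYP-D3(BJ)/def2-SVP raises the barrier, counted from the separated molecules, by 8.6 kcal/mol.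

And with another functional and another basis set? The calculation gives a barrier of 24.5 kcal/mol above the separated molecules, in electronic energy at M06-2X/def2-TZVP//B3LYP-D3(BJ)/def2-SVP in the gas phase. For the two sides there stands a -27.3 kcal/mol reaction energy between the separate, relaxed molecules of the two sides, in electronic energy at M06-2X/def2-TZVP//B3LYP-D3(BJ)/def2-SVP in the gas phase. In electronic energy in the gas phase, the change from B3LYP-D3(BJ)/def2-SVP to M06-2X/def2-TZVP//B3LYP-D3(BJ)/def2-SVP raises the barrier, counted from the separated molecules, by 6.0 kcal/mol.

What remains? The last two levels again share one functional and differ in basis set. The first has a barrier of 21.0 kcal/mol above the separated molecules, in electronic energy at ωB97X-D/def2-SVP//B3LYP-D3(BJ)/def2-SVP in the gas phase. Beside it stands a -31.7 kcal/mol reaction energy between the separate, relaxed molecules of the two sides, in electronic energy at ωB97X-D/def2-SVP//B3LYP-D3(BJ)/def2-SVP in the gas phase. In electronic energy in the gas phase, the change from B3LYP-D3(BJ)/def2-SVP to ωB97X-D/def2-SVP//B3LYP-D3(BJ)/def2-SVP raises the barrier, counted from the separated molecules, by 2.5 kcal/mol. The second has a barrier of 24.6 kcal/mol above the separated molecules, in electronic energy at ωB97X-D/6-311+G(d,p)//B3LYP-D3(BJ)/def2-SVP in the gas phase. Beside it stands a -25.4 kcal/mol reaction energy between the separate, relaxed molecules of the two sides, in electronic energy at ωB97X-D/6-311+G(d,p)//B3LYP-D3(BJ)/def2-SVP in the gas phase. In electronic energy in the gas phase, the change from B3LYP-D3(BJ)/def2-SVP to ωB97X-D/6-311+G(d,p)//B3LYP-D3(BJ)/def2-SVP raises the barrier, counted from the separated molecules, by 6.1 kcal/mol.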